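Only the structures of the step, the bonds that change, the level and the medium were visible to the forecaster. Every number of the calculation lay hidden to the forecaster. The step as drawn is `C[C:5]#[C:1][CH2:4][O:7][S:9]C>>C[C:5](=[C:1]=[CH2:4])[S@:9](C)=[O:7]`. As drawn, from left to right, this step is a [2,3]-sigmatropic rearrangement of a propargylic sulfenate to an allenyl sulfoxide. In the reactant, the methylene carbon C4 carries O7, O7 is bonded to S9, and S9 bears a methyl group. C4 is also attached to the alkyne carbon C1, whose triple-bond partner C5 bears the other methyl group. In the product, S9 is bonded to C5 and to O7, and C5, C1 and C4 make up the allene. As drawn, C5-S9 forms and C4-O7 breaks, while C1-C4 and O7-S9 each rise to a double bond and C5-C1 drops to a double bond. The reacting atoms C1, C4, C5, O7 and S9 form a ring of five atoms at the transition state.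

The forecaster reasoned that the sulfoxide-type double bond on sulfur would be much more stable than the sulfenate single bond. It reasoned that turning the alkyne into an allene would cost little. The forecaster concluded that the step would be substantially downhill. The forecaster inferred that such a step should have an early transition state resembling the reactant. There C4-O7 should be stretched and short of breaking, and C5-S9 should still be long, beyond a normal single bond. Bending the linear alkyne into the cyclic arrangement should add some cost to the barrier. The forecaster expected that barrier to stay low enough for ready reaction. It guessed a value for the barrier, a length for each of the two bonds and an early transition state.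

The oxygen side of the ring is the place to begin: the optimised reactant has a C4-O7 distance of 1.43 Å at the reactant end of the path, and the calculation continues to a C4-O7 distance of 1.97 Å at the transition state. The forecast of 1.95 Å for C4-O7 came out 0.02 Å too short, which counts as a hit. On the sulfur side, the product has a C5-S9 distance of 1.86 Å at the product end of the path, and the path passes through a C5-S9 distance of 2.32 Å at the transition state. The forecast of 2.45 Å for C5-S9 came out 0.13 Å too long, which counts as a hit.

The electron distribution comes next. Charges are IAO charges and bond orders are Wiberg bond orders in the IAO basis, at B3LYP-D3(BJ)/def2-SVP. On sulfur the calculation sets S9 with a charge of 0.32 e at the reactant end of the path beside S9 with a charge of 0.69 e at the transition state. On oxygen it sets O7 with a charge of -0.50 e at the reactant end of the path beside O7 with a charge of -0.67 e at the transition state. The methylene carbon appears as C4 with a charge of -0.05 e at the reactant end of the path and as C4 with a charge of -0.16 e at the transition state. The two bonds drawn as forming and breaking appear as C5-S9 with a bond order of 0.38 and C4-O7 with a bond order of 0.42. Elsewhere in the ring stand C1-C4 with a bond order of 1.46, O7-S9 with a bond order of 1.15 and C5-C1 with a bond order of 2.29. C5-S9 has made 49% of its change in bond order, and C4-O7 has made 56% of its change in bond order. The two forming and breaking bonds have made 52% of their change in bond order on average. The blind forecast that the transition state would be early does not hold: the transition state is central. The path runs in one stage.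

The energy of the step is the remaining question. The level is ωB97M-V/def2-TZVP//B3LYP-D3(BJ)/def2-SVP in the gas phase, the energies are given in free energy (low modes after Grimme, 1 atm) and a barrier is counted from the minimum at the reactant end of the path, unless something else is named. The overall change comes with a reaction energy that comes to -1.4 kcal/mol between the minima at the two ends of the path, in free energy (low modes after Grimme, 1 atm) at ωB97M-V/def2-TZVP//B3LYP-D3(BJ)/def2-SVP in the gas phase. At this level and between these minima, the step is less downhill than the forecaster expected. The climb comes out as a 22.8 kcal/mol barrier above the minimum at the reactant end of the path, in free energy (low modes after Grimme, 1 atm) at ωB97M-V/def2-TZVP//B3LYP-D3(BJ)/def2-SVP in the gas phase. The blind forecast of 17.0 kcal/mol for the barrier in free energy (low modes after Grimme, 1 atm) above the minimum at the reactant end of the path at ωB97M-V/def2-TZVP//B3LYP-D3(BJ)/def2-SVP in the gas phase came out 5.8 kcal/mol too low.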